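`CC(=O)OC[C:6]1=[CH:5][CH:8]=[CH:7][C@@H:9]1[SiH3:3]>>CC(=O)OC[C@@:6]1([SiH3:3])[CH:5]=[CH:8][CH:7]=[CH:9]1`

`CO[C:6]1=[CH:5][CH:8]=[CH:7][C@@H:9]1[SiH3:3]>>CO[C@@:6]1([SiH3:3])[CH:5]=[CH:8][CH:7]=[CH:9]1`

As drawn, from left to right, either reaction is a [1,5]-sigmatropic shift of a silyl group around a cyclopentadiene ring.

Same in both: a five-membered carbon ring with two double bonds and one saturated ring carbon, and that saturated carbon carries a silyl group and a hydrogen. In the labels, C9 is the saturated carbon and Si3 the silicon. The ring runs C6, C5, C8, C7, C9 and back to C6, and the reactant's double bonds are C6-C5 and C8-C7. Si3-C6 forms and Si3-C9 breaks. Around the ring, C5-C8 and C9-C7 each rise to a double bond, and C6-C5 and C8-C7 each drop to a single bond. C5, C8, C7 and C9 each keep their hydrogen. The one change is the group on C6. In the acetoxymethyl member it is a methylene carbon bonded to the oxygen of an acetate ester; in the methoxy member it is an oxygen bonded straight to the ring and capped by a methyl. Either way the group sits on an atom that gains a bond, right next to C9, the atom that loses one. Each product is a cyclopentadiene whose saturated ring carbon, C6, bears both the silyl group and the varied group.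

One set of geometries, from B3LYP-D3(BJ)/def2-SVP, serves both levels; a barrier means, for both members, the height above the reactant at its lowest located minimum; two barriers that lie 1.0 kcal/mol or less apart count as too close to call; the barriers are given in electronic energy, in the gas phase.

At B3LYP-D3(BJ)/def2-SVP one finds a barrier of 16.6 kcal/mol for the acetoxymethyl member and of 20.9 kcal/mol for the methoxy member: the two lie 4.3 kcal/mol apart, and the acetoxymethyl member has the lower barrier.

For the acetoxymethyl member the barrier at ωB97M-V/def2-TZVP is 14.1 kcal/mol, for the methoxy member it is 19.3 kcal/mol, a gap of 5.2 kcal/mol with the acetoxymethyl member as the lower.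

The barriers move by -2.5 kcal/mol for the acetoxymethyl member and by -1.6 kcal/mol for the methoxy member between B3LYP-D3(BJ)/def2-SVP and ωB97M-V/def2-TZVP: the gap (the methoxy member's barrier less the acetoxymethyl member's) goes from +4.3 kcal/mol to +5.2 kcal/mol and so moves by 0.9 kcal/mol.

Among 132 counted pairs that 107 reactions of the class form, the median size of a barrier's move is 1.8 kcal/mol, that of a gap's move 0.6 kcal/mol; 1.0 kcal/mol or less is the move of eight gaps in ten; the order that is called at B3LYP-D3(BJ)/def2-SVP, in 98 pairs, stands at ωB97M-V/def2-TZVP in 96, is turned round in none and is too close to call in 2; this pair is one of those counted.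

Turning to a further pair of the class, what the gap is at B3LYP-D3(BJ)/def2-SVP serves as the estimate at ωB97M-V/def2-TZVP, and eight of ten stay within 1.0 kcal/mol of that; a barrier by itself moves by 1.8 kcal/mol in the median, at least twice as far as a gap (0.6 kcal/mol); these numbers leave aside how near either level comes to the truth.

For this pair the gap's move is 0.9 kcal/mol: within the 1.0 kcal/mol that covers eight cases of ten; and the order stands: the lower barrier is the acetoxymethyl member's at B3LYP-D3(BJ)/def2-SVP and at ωB97M-V/def2-TZVP.

How often such an estimate holds was counted on some computed cases of the class; for further cases it may hold less often.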